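Student: When `C/[N:5]=[N+:9](/C)[O-:1]` meets `[CH:6]#[C:7]C`, how hard is the reaction, and what does its transition state look like?

The forecaster thought of a cycloaddition at the first look at the structures. It pictured N5, N9 and O1 as a three-atom unit with N5 and O1 as its ends. It reasoned that the alkyne would supply the other two ring atoms through C6 and C7.

Let us name the players before we go on: partner A is `C/[N:5]=[N+:9](/C)[O-:1]`, which bears O1, N5 and N9, and partner B is `[CH:6]#[C:7]C`, which bears C6 and C7. Now read the drawn product. N5, N9, O1, C7 and C6 make a five-membered ring, and C6 and C7 remain joined by a double bond. Two new bonds form, N5-C6 and O1-C7. N5 and N9 each carry a methyl group, C7 carries the third, and C6 keeps its hydrogen.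

The forecaster then judged the three-atom unit a reluctant partner. It reasoned that the oxygen was tightly bound to a positive nitrogen and that the nitrogen-nitrogen double bond would resist giving up its pi character. The forecaster thought the alkyne unactivated as well, with only a weak methyl donor and no acceptor to lower its empty orbital. The forecaster concluded that the barrier should exceed those of ordinary nitrile oxide or azide cycloadditions, and it settled on a figure from there.

For the geometry, the forecaster argued that N5 carried the more accessible filled orbital (probably a mistake, as that orbital should lie more on O1) and was the softer end. It expected C6 to be the natural partner of N5 because that carbon bore the larger coefficient of the empty alkyne orbital. The forecaster judged O1 harder and less nucleophilic (the latter probably a mistake too, as the oxygen is the likelier nucleophilic end), so it expected the O1-C7 bond to trail. It expected N5-C6 to be the shorter of the two distances. The forecaster pictured a transition state in the central region between complex and product.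

Keep that picture in mind, and let us go to the calculation one question at a time. Does the change come in one go? In the calculation, along the path the bonds change in one stage. The saddle point has a single imaginary frequency of 516i cm-1.

Next comes the energy, and here a convention is needed: energies are given in electronic energy at ωB97M-V/def2-TZVP//B3LYP-D3(BJ)/def2-SVP in the gas phase, unless something else is named, and a barrier is counted from the complex of the two partners. Reshaping the two molecules has its price, and the electronic distortion energy of partner B at B3LYP-D3(BJ)/def2-SVP in the gas phase, 12.4 kcal/mol, is smaller than that of partner A, 26.1 kcal/mol. The 26.1 kcal/mol of electronic energy to distort partner A, the 12.4 kcal/mol of electronic energy to distort partner B and the electronic interaction energy of -15.6 kcal/mol between them add up to the barrier of 22.9 kcal/mol in electronic energy above the separated molecules at B3LYP-D3(BJ)/def2-SVP in the gas phase. For the step as a whole, the calculation arrives at a barrier of 32.7 kcal/mol in electronic energy above the complex of the two partners at ωB97M-V/def2-TZVP//B3LYP-D3(BJ)/def2-SVP in the gas phase. The blind forecast of 30.0 kcal/mol for the barrier in electronic energy above the complex of the two partners at ωB97M-V/def2-TZVP//B3LYP-D3(BJ)/def2-SVP in the gas phase lies 2.7 kcal/mol under the calculated value. The path then ends with a reaction energy in electronic energy between the minima at the two ends of the path at ωB97M-V/def2-TZVP//B3LYP-D3(BJ)/def2-SVP in the gas phase that comes to -28.4 kcal/mol.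

Now look at the two new bonds, one at a time. The optimised structure has an N5-C6 distance of 2.05 Å at the transition state, set against an N5-C6 distance of 1.44 Å at the product end of the path. The blind forecast of 2.15 Å for N5-C6 at the transition state is 0.10 Å longer than the calculated value and counts as a hit. The other new bond shows an O1-C7 distance of 2.03 Å, set against an O1-C7 distance of 1.37 Å at the product end of the path. The blind forecast of 2.25 Å for O1-C7 at the transition state is 0.22 Å longer than the calculated value.

Two more terms need defining before we ask how far things have moved: by bond order is meant the Wiberg bond order in the IAO basis, by charge the IAO charge, at B3LYP-D3(BJ)/def2-SVP. Turning to the orbitals, the gap from the HOMO of partner B to the LUMO of partner A at B3LYP-D3(BJ)/def2-SVP, 6.2 eV, is smaller than the gap from the HOMO of partner A to the LUMO of partner B at B3LYP-D3(BJ)/def2-SVP, 8.3 eV. As for the charge, partner B has given up 0.04 e of charge at the transition state, and partner A has taken up 0.04 e of charge at the transition state.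

Last comes the look of the saddle point itself. The old framework stands at an N5-N9 bond order of 1.33 at the transition state, an N9-O1 bond order of 1.22 and a C6-C7 bond order of 2.40. For the new bonds, the bond order of N5-C6 at the transition state, 0.42, and that of O1-C7, 0.37, are about the same. N5-C6 has made 41% of its change in bond order at the transition state, and O1-C7 has made 35% of its change in bond order. The pair has a synchronicity of 0.92 at the transition state. The two forming bonds have made 38% of their change in bond order on average at the transition state. The blind forecast that the transition state would be central does not hold: the saddle point is early.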